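`C[N:10]=[C:1]=[N:3]c1ncco1.C[C:2](=[O:8])[OH:6]`

A methyl group sits on N10 and a heterocyclic ring on N3 of the carbodiimide `C[N:10]=[C:1]=[N:3]c1ncco1`, so that these two nitrogens flank C1, while in acetic acid `C[C:2](=[O:8])[OH:6]` a methyl group sits on C2, beside O8 and O6. The product side is `C/[N:10]=[C:1](/[NH:3]c1ncco1)[O:8][C:2](C)=[O:6]`. As drawn, from left to right, this step is an addition of a carboxylic acid to a carbodiimide over a ring of six, giving the O-acylisourea. The heterocyclic substituent is an oxazole, a ring of five atoms, joined through its carbon between the ring nitrogen and the ring oxygen. In the acid, O8 is the carbonyl oxygen and O6 is the hydroxyl oxygen that carries H6. On the product side, C1-O8 forms and ties the central carbon of the carbodiimide to the former carbonyl oxygen of the acid. N3-H6 forms as well and O6-H6 breaks: H6 passes from O6 to N3. N3-C1 drops to a single bond. O8-C2 also drops to a single bond, and C2-O6 rises to a double bond. In the product, C1 carries three heteroatoms: N10, N3 and O8. N3 carries the oxazole ring, C1 and the former H6. The acyl unit on O8 is an acetyl group, and its carbonyl oxygen is now O6. The energies are electronic, in the gas phase; reaction energies are differences between the separate, relaxed molecules of the two sides; one set of geometries, optimised at B3LYP-D3(BJ)/def2-SVP, serves both levels. At M06-2X/def2-TZVP this step's reaction energy is -12.4 kcal/mol; at ωB97M-V/def2-TZVP it is -13.7 kcal/mol; that is a shift of -1.3 kcal/mol. For this class (71 counted steps), the median shift is -1.1 kcal/mol and eight of ten fall between -1.4 kcal/mol and -0.8 kcal/mol; this step is not among those counted; it lies inside that span. On a further step of the class, take 1.1 kcal/mol off its reaction energy at M06-2X/def2-TZVP to estimate the one at ωB97M-V/def2-TZVP, usually to within 0.3 kcal/mol, that span's farthest reach from its median; the margin is on the shift between the two levels alone, not on how accurate either level is. Applied to this step, the rule turns -12.4 kcal/mol into -13.5 kcal/mol (less 1.1 kcal/mol), where ωB97M-V/def2-TZVP gives -13.7 kcal/mol; the two values lie 0.2 kcal/mol apart, inside the margin; taken over unchanged, the value at M06-2X/def2-TZVP would lie 1.3 kcal/mol from the one at ωB97M-V/def2-TZVP.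

How often such an estimate holds was counted on some computed cases of the class; for further cases it may hold less often.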